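Two groups sit at the ends of the first molecule, `C[N-:5][N+:7]#[C:6]c1cc(F)cc(F)c1`: a methyl group on N5, which bears the formal negative charge, and a phenyl ring on C6, with two fluorines at the meta positions of that ring. Between these ends stands N7, which bears the formal positive charge and is joined to C6 by a triple bond. The second molecule, `CS(=O)(=O)[C:2]#[N:8]`, has a methylsulfonyl group on C2, and C2 is joined to N8 by a triple bond. The step as drawn is `C[N-:5][N+:7]#[C:6]c1cc(F)cc(F)c1.CS(=O)(=O)[C:2]#[N:8]>>CS(=O)(=O)[c:2]1[n:5](C)[n:7][c:6](-c2cc(F)cc(F)c2)[n:8]1`. The step drawn here, read from left to right, is a 1,3-dipolar cycloaddition of a nitrile imine to a cyano group.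

The right side is one molecule, `CS(=O)(=O)[c:2]1[n:5](C)[n:7][c:6](-c2cc(F)cc(F)c2)[n:8]1`, with a five-membered ring of three nitrogens and two carbons. Two bonds are new there. C6-N8 joins the carbon that carries the phenyl ring to the nitrogen of the cyano group. N5-C2 joins the nitrogen that carries the methyl group to the cyano carbon. No atom leaves either molecule, and no pair of bonded atoms comes apart; what is gone is the two triple bonds, as C6-N7 and N8-C2 are ring bonds in the product. The ring as drawn carries no formal charges. N5 has three neighbours on this side: its methyl carbon, N7 and C2. C2 has three as well: sulfur, N5 and N8.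

All energies are electronic energies in the gas phase; each reaction energy is taken between the separate, relaxed molecules of the two sides; one set of geometries, optimised at B3LYP-D3(BJ)/def2-SVP, serves both levels. This step's reaction energy is -97.8 kcal/mol at M06-2X/def2-TZVP and -100.3 kcal/mol at ωB97M-V/def2-TZVP, a shift of -2.5 kcal/mol. Among the 76 steps counted for this class, the same change of level shifts the reaction energy by -2.8 kcal/mol in the median, by -3.8 kcal/mol to -1.9 kcal/mol in eight of ten; this step is among those counted and lies inside that span. With a further step of this class in hand, take 2.8 kcal/mol off its reaction energy at M06-2X/def2-TZVP to estimate the one at ωB97M-V/def2-TZVP; 1.0 kcal/mol is the margin (how far that span reaches from its median); what the margin covers is the shift's spread among the counted steps, not the error of either level. This step by the rule: -97.8 kcal/mol less 2.8 kcal/mol comes to -100.6 kcal/mol, against -100.3 kcal/mol at ωB97M-V/def2-TZVP, 0.3 kcal/mol away, inside the margin; if the 2.8 kcal/mol is left out, the gap comes to 2.5 kcal/mol.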